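`CC[S:1]([CH2:4][CH3:3])=[N:6]C(=O)C(F)(F)F`

The bonds to be made and broken are H3-N6, H3-C3 and C4-S1, in the reaction `CC[S:1]([CH2:4][CH3:3])=[N:6]C(=O)C(F)(F)F>>[CH2:3]=[CH2:4].CC[S:1][NH:6]C(=O)C(F)(F)F`. The step drawn here, read from left to right, is a syn elimination of a sulfilimine over five centres, the nitrogen taking the beta hydrogen, giving an alkene and a sulfenamide. The reactant is drawn without formal charges: S1 carries two ethyl groups and a double bond to N6, and N6 carries a trifluoroacetyl group through its carbonyl carbon, with three fluorines on the carbon beyond. One of the two ethyl groups is the reacting one. Its carbon C4 is bound to S1 and bears two hydrogens, and its methyl carbon C3 bears three hydrogens, H3 among them. Neither carbon carries any substituent other than hydrogen. H3-C3 breaks and H3-N6 forms, and C4-S1 breaks in the same step. C3-C4 rises to a double bond, which gives ethene, with two hydrogens on each carbon. The other product is the sulfenamide: S1 now bears one ethyl group and a single bond to nitrogen, and N6 bears the former H3 beside the trifluoroacetyl group. In this class one molecule passes through the saddle point; its barriers here are measured from the reactant at its lowest located minimum, at B3LYP-D3(BJ)/def2-SVP, gas phase, on that level's own geometries and harmonic frequencies. The zero-point energy is the vibrational energy left at absolute zero; the saddle point's share less the starting point's is added to the electronic barrier. This step's barrier is 25.4 kcal/mol in electronic energy and 21.4 kcal/mol with zero-point energy: a correction of -4.0 kcal/mol. A median correction of -3.7 kcal/mol comes from 95 counted steps of the class; the range -3.9 kcal/mol to -3.5 kcal/mol covers four of five; the step told here lies under that range. With 3.7 kcal/mol taken off, the electronic barrier met the barrier with zero-point energy within 0.2 kcal/mol in at least four of five counted steps; the same serves for a further step of the class. Here: 25.4 kcal/mol less 3.7 kcal/mol leaves 21.7 kcal/mol, against 21.4 kcal/mol computed: 0.3 kcal/mol apart, outside the margin.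

How often such an estimate holds was counted on some computed cases of the class; for further cases it may hold less often.

On the same geometries the more reliable ωB97M-V/def2-TZVP gives this step an electronic barrier of 36.8 kcal/mol.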